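`c1cc(ccc1C(Nc1cc(c[c:1]c1N(C(=O)c1ccc(OC)cc1)C[CH:8]=[CH2:3])O)=O)OC`

A: The bonds to look at are C3-C1 and C3-C8 in `c1cc(ccc1C(Nc1cc(c[c:1]c1N(C(=O)c1ccc(OC)cc1)C[CH:8]=[CH2:3])O)=O)OC>>c1cc(ccc1OC)C(=O)Nc1c2[c:1]([CH2:3][CH:8]CN2C(c2ccc(OC)cc2)=O)cc(c1)O`. C3-C1 forms, and C3-C8 drops to a single bond. No bond breaks.

B: Which groups stand on the reacting atoms?

A: In the reactant C1 is the radical carbon of the aromatic ring, and it is bonded to the ring carbon that bears the amide nitrogen. That nitrogen also carries the allyl group, with C8 as its inner carbon and C3 as its terminal methylene carbon. In the product the radical centre is C8.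

B: Which atoms make up the new ring?

A: Count C1, the ring carbon bearing nitrogen, the nitrogen, its methylene carbon, C8 and C3.

In kind, the step is a closure of a six-membered ring by an aryl radical onto an allyl group.

B: How long is C3-C1 at the saddle point, and what has become of C3-C8 there?

A: The reactant has C3-C8 at 1.32 Å at the reactant end. The transition state shows C3-C1 measuring 2.33 Å at the saddle, beside C3-C8 measuring 1.34 Å at the transition state.

B: And in the product?

A: The optimised structure shows C3-C1 of length 1.51 Å at the path's product end, beside C3-C8 measuring 1.49 Å at the path's end.

B: How high is the barrier, and where does the step end?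

A: The geometries and energies come from OrbMol v2, which is a neural network potential. For the energies, gas-phase free energy (Grimme's treatment of low modes, 1 atm and 298 K) is meant, counted from the reactant-side minimum. The calculation gives the step a barrier of 5.1 kcal/mol. One starting conformer underlies the barrier.

B: And the other question?

A: The step comes out with a reaction energy of -38.4 kcal/mol between the two end minima. The potential was trained to match ωB97M-V in def2-TZVPD.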